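In `C[CH:2]([C:9](=O)O)[C:7]([N:6]=[CH2:5])=[CH2:8]>>C[CH-:2][C:7]([N+:6]([C:9](=O)O)=[CH2:5])=[CH2:8]`, C9-N6 has to be made and C2-C9 has to be broken. The bonds that change in this step: a carbon-nitrogen bond forms and a carbon-carbon bond breaks; the members of its class, steps that start from one molecule, drawn from two public data sets and recomputed here, share this pattern. The class takes in which changing bonds share an atom and leaves out all else in a structure; in size the members go up to 10 non-hydrogen atoms.

What is the starting molecule? It is a neutral open-chain carboxylic acid with one nitrogen in its backbone. The backbone runs from the methylene end C5, through a double bond, to N6, and from N6 through a single bond to C7.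

What sits at the carbon that gives up the bond? C2 carries a methyl group and one hydrogen, and it is joined to C7 as well as to C9. C9 is the carbon of the carboxylic acid group, with one doubly bonded oxygen and one hydroxyl group.

How are the two ends of the shift related? C7 stands between them, bonded to both C2 and N6, and it also bears the methylene carbon C8 through a double bond. The carboxylic acid group therefore passes from one neighbour of C7 to the other.

What is new in the product, `[CH2:8]=[C:7]([CH-:2]C)[N+:6](=[CH2:5])[C:9](=O)O`? The carboxylic acid group now stands on N6, which bears a formal positive charge. C2 bears a formal negative charge, with the methyl group, its hydrogen and C7 as its only partners.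

Barriers from the minimum at the reactant end of the path, in electronic energy, in the gas phase, on geometries optimised at B3LYP-D3(BJ)/def2-SVP.

-0.7 kcal/mol: by so much this step's barrier moves from B3LYP/def2-SVP, 59.7 kcal/mol, to B3LYP-D3(BJ)/def2-SVP, 59.0 kcal/mol. For that change the class's median is -0.3 kcal/mol over 297 steps computed alike; eight of ten lie between -1.0 kcal/mol and +0.4 kcal/mol; this step lies inside that span. In the median the class hardly moves, by -0.3 kcal/mol: what matters is the allowance; for a next step of this class computed alike, add the class's median to its barrier at B3LYP/def2-SVP and allow 0.7 kcal/mol either way for the barrier at B3LYP-D3(BJ)/def2-SVP: eight of ten or more of the counted steps lay inside. On this step itself the barrier at B3LYP/def2-SVP lies 0.7 kcal/mol from the one at B3LYP-D3(BJ)/def2-SVP; the median added brings it to 59.4 kcal/mol, 0.4 kcal/mol away: within the allowance. The 297 steps counted include this step.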